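`C[C:7](C)=[S+:9][O-:3].CO/[CH:8]=[CH:2]/C=O`

Two methyl groups sit on C7, a methoxy group on C8 and a formyl group on C2: that is what the drawing `C[C:7](C)=[S+:9][O-:3].CO/[CH:8]=[CH:2]/C=O>>CO[C@@H:8]1[C:7](C)(C)[S:9][O:3][C@H:2]1C=O` puts at the reacting atoms. As drawn, from left to right, this step is a 1,3-dipolar cycloaddition of a sulfine (a thiocarbonyl oxide) to an alkene. In the sulfine, C7 is double-bonded to S9, and S9 is bonded to O3; the drawing puts the positive charge on S9 and the negative charge on O3. In the alkene, C8 and C2 are joined by a double bond and each carries one hydrogen. Two bonds form, the new bond C7-C8 and the new bond O3-C2. C7-S9 drops to a single bond, and C8-C2 drops to a single bond. The product, `CO[C@H]1[C@H](C=O)OSC1(C)C`, has a new five-membered ring with sulfur and oxygen as neighbours, and it carries no formal charges. At the saddle point the reacting atoms form a ring of five atoms, exo with the formyl group as reference and s-cis at that group's carbonyl. Measured from the separated molecules, the two barriers share one level, B3LYP-D3(BJ)/def2-SVP in the gas phase, which also gave geometries and harmonic frequencies; in this class two molecules meet at the saddle point. A barrier with zero-point energy is the electronic barrier plus the change in the energy that vibrations retain at absolute zero. This step's barrier is 16.9 kcal/mol in electronic energy and 17.9 kcal/mol with zero-point energy: a correction of +1.0 kcal/mol. Counted over 491 of the class's steps, the correction has a median of +1.5 kcal/mol; the middle four fifths reach from +1.3 kcal/mol to +1.8 kcal/mol; the step told here lies under that range. To estimate a further step of this class, add 1.5 kcal/mol to its electronic barrier and expect to be within 0.3 kcal/mol, as for at least four in five counted steps. 16.9 kcal/mol plus 1.5 kcal/mol makes 18.4 kcal/mol; computed: 17.9 kcal/mol; the gap, 0.5 kcal/mol, lies outside the margin. The def2-SVP basis is too small for the bonds of oxidised sulfur. B3LYP-D3(BJ)/def2-SVP puts this step's electronic barrier too low: on the same geometries ωB97M-V/def2-TZVP gives 29.8 kcal/mol.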